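In `C[NH:6][CH2:8]/[N:1]=[CH:7]\N>>C[NH:6][C@@H:7](N)[N:1]=[CH2:8]` the bond to make is N6-C7 and the bond to break is C8-N6. In this step, as in every member of its class, a carbon-nitrogen bond forms, a carbon-nitrogen bond breaks, a carbon-nitrogen single bond becomes a double bond and a carbon-nitrogen double bond becomes a single bond; the members are steps that start from one molecule, all from a public data set and recomputed here. Membership goes by the changing bonds and by which of them share an atom, not by what else the molecule bears; the largest member has 10 non-hydrogen atoms.

The starting molecule is an open chain of six non-hydrogen atoms with no formal charge. At one end a methyl group sits on N6, which also carries one hydrogen. N6 is joined to C8, a methylene carbon that links it to N1. N1 carries no hydrogen and has a double bond to C7, and C7 carries one hydrogen and an amino group. C7 and C8 are both carbons bonded to two nitrogens, C8 by two single bonds and C7 by one double and one single bond.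

C8-N6 breaks and N6-C7 forms, which passes the methylamino group from C8 to C7. In the same step C7-N1 drops to a single bond and C8-N1 rises to a double bond. At the transition state the reacting atoms N1, C7, N6 and C8 form a ring of four atoms. In the product C7 bears a hydrogen, the amino group, the methylamino group and N1, and is drawn with a defined configuration, while C8 is a methylene end on the new double bond to N1.

In this class one molecule passes through the saddle point; its barriers here are measured from the minimum at the reactant end of the path, at B3LYP-D3(BJ)/def2-SVP, gas phase, on that level's own geometries and harmonic frequencies. A barrier with zero-point energy is the electronic barrier plus the change in the energy that vibrations retain at absolute zero. The electronic barrier of this step, 67.4 kcal/mol, becomes 65.2 kcal/mol with zero-point energy: the correction amounts to -2.2 kcal/mol. Over 99 counted steps of the class: a median correction of -1.6 kcal/mol, -2.5 kcal/mol to -0.8 kcal/mol for four in five; this step's correction lies inside that range. Taking 1.6 kcal/mol off the electronic barrier of each of these steps gave the one with zero-point energy to within 0.9 kcal/mol in at least four cases in five: the margin to keep. The rule's answer for this step is 65.8 kcal/mol, the calculated barrier 65.2 kcal/mol; they part by 0.6 kcal/mol: inside the margin.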